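What sits at the reacting atoms in the reactant, `C[SiH:4](C)[CH2:7][C:9](c1cccc(C=O)c1)=[O:3]`? Si4 carries two methyl groups and a hydrogen, and its fourth bond goes to the methylene carbon C7. C7 is bonded to the carbonyl carbon C9, whose other partners are O3, through a double bond, and a benzene ring. That ring bears a formyl group meta to C9, which gives the molecule two carbonyl groups. Si4 and O3 have no bond between them; the chain from one to the other runs through C7 and C9.

What stands on the other side? The product, `C[SiH:4](C)[O:3][C:9](c1cccc(C=O)c1)=[CH2:7]`, is a silyl enol ether. O3 bridges Si4 and C9, and C7 is a methylene end on C9.

The step drawn here, read from left to right, is a 1,3-shift of a silyl group from carbon to oxygen.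

Which bonds are new, and which are gone? Si4-O3 is the new bond, and Si4-C7 is lost. C7-C9 rises to a double bond, and C9-O3 drops to a single bond. Of the two carbonyl groups of the reactant, the one at C9 is the one that reacts.

Each reaction energy is taken between the reactant and the product, each at its lowest located minimum; the geometries come from B3LYP-D3(BJ)/def2-SVP and stay the same at both levels; the energies are electronic, in the gas phase.

At B3LYP-D3(BJ)/def2-SVP this step's reaction energy is -6.8 kcal/mol; at ωB97M-V/def2-TZVP it is -8.6 kcal/mol; the shift is -1.8 kcal/mol.

In this class, with 203 steps counted, the median shift is -1.8 kcal/mol, with eight of ten between -2.6 kcal/mol and -0.4 kcal/mol; among those counted, this step lies inside that span.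

For a further step of this class, the class's rule gives that step's reaction energy at ωB97M-V/def2-TZVP as the one at B3LYP-D3(BJ)/def2-SVP less 1.8 kcal/mol, allowing 1.4 kcal/mol, that span's farthest reach from its median; the margin is on the shift between the two levels alone, not on how accurate either level is.

Worked on this step, -6.8 kcal/mol less 1.8 kcal/mol makes -8.6 kcal/mol: the value at ωB97M-V/def2-TZVP, to the tenth.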